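Look at what sits on the reacting atoms in this reaction: `[N-:9]=[N+:5]=[O:6].C[C:2]#[C:3]c1cccc(F)c1>>C[c:2]1[o:6][n:5][n:9][c:3]1-c1cccc(F)c1`. The step drawn here, read from left to right, is a 1,3-dipolar cycloaddition of nitrous oxide to an alkyne. What does the alkyne carry? C2 bears a methyl group, and C3 bears a phenyl ring with a fluorine atom in the meta position. These two groups flank the triple bond C2-C3. And the other partner? Nitrous oxide is a chain of three atoms, N9, N5 and O6, joined by two double bonds as drawn, with a positive formal charge on N5 and a negative one on N9. Its two ends, N9 and O6, carry no group at all. Which bonds must form? Two of them: O6-C2 forms at the carbon with the methyl group, and N9-C3 forms at the carbon with the aryl ring. What is new in the product? A ring of five atoms, closed by those two bonds, in which C2-C3 drops to a double bond, O6-N5 drops to a single bond and the formal charges are gone. C2 now bears oxygen and the methyl group; C3 bears nitrogen and the aryl ring. Both barriers are electronic energies in the gas phase, counted from the separated molecules, on geometries from B3LYP-D3(BJ)/def2-SVP. Between M06-2X/def2-TZVP and ωB97M-V/def2-TZVP this step's barrier moves by -3.4 kcal/mol: from 33.6 kcal/mol to 30.2 kcal/mol. Computed alike, 119 steps of its class show a median move of -3.2 kcal/mol; eight of ten moves range from -3.5 kcal/mol to -3.0 kcal/mol: this step lies inside that span. To estimate the barrier at ωB97M-V/def2-TZVP of a next step computed alike, take its barrier at M06-2X/def2-TZVP, add the median of the class and keep 0.3 kcal/mol as allowance; eight of ten or more of the counted steps lay inside. With nothing added this step's barriers at M06-2X/def2-TZVP and at ωB97M-V/def2-TZVP lie 3.4 kcal/mol apart; the class's median added gives a sum of 30.4 kcal/mol, 0.2 kcal/mol away: within the allowance. This step is one of the 119 steps counted.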